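`[H]/N=[C:7](/[NH2:4])[NH:8]/[C:2](=N/[H])[CH:6]=C`

Three bonds have to break here and one has to form. N4-H4 breaks, N8-C7 breaks and C2-C6 breaks, while C6-H4 forms. The starting material is `[H]/N=C(/N)N/C(C=C)=N/[H]`, and with labels the whole step reads `[H]/N=[C:7](/[NH2:4])[NH:8]/[C:2](=N/[H])[CH:6]=C>>N=[C:7]=[NH:4].C=[CH2:6].N=[C:2]=[NH:8]`.

Read from the drawing, N8 sits in the middle of the chain, joined to C7 on one side and to C2 on the other. C7 carries the amino nitrogen N4 with its hydrogen H4. C2 carries the vinyl carbon C6. H4 travels from N4 to C6, the vinyl group leaves C2 as `C=[CH2:6]`, and the chain parts at N8. C7-N4 rises to a double bond, and N8-C2 rises to a double bond. What remains is two molecules of `N=C=N`, one built around C7 and one around C2. At the saddle point the reacting atoms form a ring of six atoms: H4, N4, C7, N8, C2 and C6.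

One molecule goes to three fragments in a single step, with a hydrogen handed across the ring. How high is the barrier for that? And how does the number read when the energy is taken again at other levels, on structures found at B3LYP-D3(BJ)/def2-SVP?

A word on conventions comes before any number: energies are given in electronic energy at B3LYP-D3(BJ)/def2-SVP in the gas phase, unless something else is named, and a barrier is counted from the minimum at the reactant end of the path.

For the barrier, on the geometries optimised at B3LYP-D3(BJ)/def2-SVP, the saddle point's and those of the minima on both sides, the barrier in electronic energy above the minimum at the reactant end of the path in the gas phase comes to 86.7 kcal/mol at B3LYP-D3(BJ)/def2-SVP, 86.7 kcal/mol at B3LYP/def2-SVP, 91.0 kcal/mol at M06-2X/def2-TZVP and 91.8 kcal/mol at ωB97M-V/def2-TZVP.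

What does the dispersion term contribute to the climb? In the calculation, at B3LYP-D3(BJ)/def2-SVP, in electronic energy, the D3(BJ) dispersion term moves the barrier, counted from the minimum at the reactant end of the path, by 0.0 kcal/mol, which counts as about the same.

The reaction energies deserve a paragraph of their own. The geometry's own level shows a reaction energy of 33.3 kcal/mol in electronic energy between the minima at the two ends of the path at B3LYP-D3(BJ)/def2-SVP in the gas phase. With the dispersion term left out there is a reaction energy of 30.5 kcal/mol in electronic energy between the minima at the two ends of the path at B3LYP/def2-SVP//B3LYP-D3(BJ)/def2-SVP in the gas phase. Next comes a reaction energy of 33.4 kcal/mol in electronic energy between the minima at the two ends of the path at M06-2X/def2-TZVP//B3LYP-D3(BJ)/def2-SVP in the gas phase. The remaining level has a reaction energy of 33.8 kcal/mol in electronic energy between the minima at the two ends of the path at ωB97M-V/def2-TZVP//B3LYP-D3(BJ)/def2-SVP in the gas phase.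

Now the shifts of the barrier against the geometry's own level, in the same order of levels. As computed, in electronic energy in the gas phase, the change from B3LYP-D3(BJ)/def2-SVP to M06-2X/def2-TZVP//B3LYP-D3(BJ)/def2-SVP raises the barrier, counted from the minimum at the reactant end of the path, by 4.4 kcal/mol. For the other single point, in electronic energy in the gas phase, the change from B3LYP-D3(BJ)/def2-SVP to ωB97M-V/def2-TZVP//B3LYP-D3(BJ)/def2-SVP raises the barrier, counted from the minimum at the reactant end of the path, by 5.1 kcal/mol.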